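Start with what the drawing puts on the two reacting atoms: `C[S@H+:1][Si-:5](c1cccc(F)c1)c1cccc(F)c1>>C[S:1][SiH:5](c1cccc(F)c1)c1cccc(F)c1`. As drawn, from left to right, this step is a shift of a hydrogen from sulfur to silicon in the Lewis adduct of a silylene with a single thiol molecule, the second half of the insertion into the S-H bond, computed in the gas phase. On the left, S1 carries three partners: a methyl group, the hydrogen H1 and Si5. It bears a formal positive charge. Si5, right beside it, bears a formal negative charge and also has three partners: S1 and two aryl rings. Each of these rings is a six-membered carbon ring joined to Si5 through one ring carbon, with a fluorine at the meta position to that carbon. The two rings are drawn alike. The molecule as a whole is neutral, with its two opposite charges on neighbouring atoms. Silicon carries no hydrogen on this side of the arrow; the only hydrogen on a reacting atom is H1. The S1-H1 bond breaks and the Si5-H1 bond forms, and H1 passes from S1 to Si5. On the right, neither S1 nor Si5 carries a formal charge. S1 has two partners there, the methyl group and Si5, and Si5 has four: S1, the former H1 and the two fluorinated rings. A barrier is counted from the reactant at its lowest located minimum; the structures are the gas-phase ones throughout, and a solvent model is laid on them in single-point calculations; the barriers told here are electronic energies, all at B3LYP-D3(BJ)/def2-SVP. This step's barrier is 13.4 kcal/mol in the gas phase and 16.8 kcal/mol in a conductor-like polarizable continuum model of acetonitrile, a shift of +3.4 kcal/mol with the change of medium. Among the steps counted for the class, 141 in all, the same change of medium shifts the barrier by +3.7 kcal/mol in the median, and by +2.8 kcal/mol to +4.6 kcal/mol in eight of ten; this step is one of the counted; it lies within that span. Where a further step of this class comes in, the estimate of the barrier in the conductor-like model of acetonitrile is the value in the gas phase plus 3.7 kcal/mol; the margin that goes with the estimate is 0.9 kcal/mol, the farthest that the span runs from its median; the margin takes up the spread of the shift: how near a continuum model comes to a real solvent is another matter. Carried out on this step, the rule gives 13.4 kcal/mol plus 3.7 kcal/mol, that is 17.1 kcal/mol, while the conductor-like model of acetonitrile gives 16.8 kcal/mol, so that 0.3 kcal/mol lies between the two, inside the margin; had nothing been added, 3.4 kcal/mol would lie between the two.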